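In `COC/[CH:3]=[CH:7]/[O:8][CH2:6][CH:1]=[CH2:5]>>COC[C@H:3]([CH2:5][CH:1]=[CH2:6])[CH:7]=[O:8]`, the bond that has to be made is C3-C5, which forms. The bond that has to be broken is O8-C6, which breaks. As drawn, from left to right, this step is a Claisen-type [3,3]-sigmatropic rearrangement of an allyl vinyl or allyl aryl ether, sulfide or amine. The reactant is an open-chain ether whose oxygen, O8, joins two different carbon chains. On one side, O8 is bonded to C7, a vinylic carbon that bears one hydrogen and is double-bonded to C3. C3 also bears one hydrogen, and its remaining substituent is a methoxymethyl group, a methylene carbon carrying a methoxy group. None of the bonds within that group changes in this step. The methoxymethyl group and O8 stand trans across the C3-C7 double bond as drawn. On the other side, O8 is bonded to C6, a methylene carbon, and C6 is bonded to C1, which bears one hydrogen and is double-bonded to the methylene end C5. Four other bonds change order: C7-O8 rises to a double bond, C6-C1 rises to a double bond, C3-C7 drops to a single bond and C1-C5 drops to a single bond. At the saddle point, the reacting atoms C3, C7, O8, C6, C1 and C5 form a ring of six atoms with a boat shape. The product is an open-chain aldehyde: C7 now bears O8 as its carbonyl oxygen, and C3 is a saturated carbon, drawn with a defined configuration, that holds one hydrogen, the methoxymethyl group, the aldehyde carbon C7 and, through the new C3-C5 bond, a chain ending in the C6-C1 double bond. Gas phase, electronic energies, barriers from the reactant at its lowest located minimum; the geometries come from B3LYP-D3(BJ)/def2-SVP. -0.8 kcal/mol: by so much this step's barrier moves from B3LYP-D3(BJ)/def2-SVP, 30.2 kcal/mol, to B3LYP-D3(BJ)/def2-TZVP, 29.4 kcal/mol. Eight of ten of the 2,091 steps of its class computed alike show a move between -2.2 kcal/mol and -0.1 kcal/mol, with a median of -1.3 kcal/mol: this step lies inside that span. In eight of ten or more of these steps the class's median, added to the barrier at B3LYP-D3(BJ)/def2-SVP, gave the barrier at B3LYP-D3(BJ)/def2-TZVP to within 1.2 kcal/mol: on a next step of the class computed alike allow for that much. Held against this step: the sum, 28.9 kcal/mol, lies 0.5 kcal/mol from the barrier at B3LYP-D3(BJ)/def2-TZVP, 29.4 kcal/mol: inside the allowance.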